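Look at which groups sit on the reacting atoms in this reaction: `CC(=O)[N-:2][N+:3](C)=[CH2:4].CO/[CH:9]=[CH:8]/C>>CO[C@@H:9]1[CH2:4][N:3](C)[N:2](C(C)=O)[C@H:8]1C`. The step drawn here, read from left to right, is a 1,3-dipolar cycloaddition of an azomethine imine to an alkene. What does the azomethine imine `[CH2:4]=[N+:3](C)[N-:2]C(C)=O` carry? Its three reacting atoms run N2, N3, C4. N2 bears an acetyl group and a formal negative charge. N3 bears a methyl group and a formal positive charge, and a double bond joins it to C4, a methylene end with two hydrogens. And the alkene `C/[CH:8]=[CH:9]/OC`? Each of its two double-bonded carbons has one hydrogen: C9 bears a methoxy group, C8 bears a methyl group, and these two groups stand trans across the C9-C8 double bond. Which bonds change? Two bonds form: the new bond C4-C9 links the methylene end to the methoxy-bearing carbon, and the new bond N2-C8 links the acetyl-bearing nitrogen to the methyl-bearing carbon. C4-N3 drops to a single bond, and C9-C8 drops to a single bond. What is new in the product `CO[C@@H:9]1[CH2:4][N:3](C)[N:2](C(C)=O)[C@H:8]1C`? A five-membered ring of N2, N3, C4, C9 and C8 has closed, both nitrogens are neutral, and C9 and C8 are now stereocentres. In this class two molecules meet at the saddle point; level, geometries and harmonic frequencies: B3LYP-D3(BJ)/def2-SVP; ideal gases, 298.15 K, 1 atm each; barriers count from the separated molecules. The transition state computed for this step is the endo one. Endo and exo go by the alkene's methyl group here, and not by its ether group. To the electronic barrier are added the changes in zero-point energy and thermal enthalpy and the entropy term, which is minus the temperature times the change in entropy. In free energy the barrier of this step reads 27.1 kcal/mol, in electronic energy 12.7 kcal/mol: they differ by the correction, +14.4 kcal/mol. By itself the entropy term is +13.8 kcal/mol: two molecules that moved freely are one unit at the saddle point, and that motion is now vibration. The class is counted over 101 steps: their median correction is +14.6 kcal/mol, and four in five of them fall between +13.8 kcal/mol and +15.4 kcal/mol; the step told here lies inside that range. To estimate a further step of this class, add 14.6 kcal/mol to its electronic barrier and expect to be within 0.8 kcal/mol, as for at least four in five counted steps. This step's own sum, 27.3 kcal/mol, misses the computed 27.1 kcal/mol by 0.2 kcal/mol: inside the margin.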